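The reaction as drawn is `Cl[C@H:1]1[CH2:8][C:9](c2ccccc2)=[N:7]1>>Cl/[CH:1]=[N:7]/[C:9](c1ccccc1)=[CH2:8]`, with a chlorine and a hydrogen on C1 and a phenyl group on C9.

The step drawn here, read from left to right, is a four-electron ring opening of a 1-azetine.

The starting molecule, `Cl[C@H:1]1[CH2:8][C:9](c2ccccc2)=[N:7]1`, is a neutral ring of four atoms. Going round the ring, C1 is joined to C8, C8 to C9, C9 to N7, and N7 back to C1. C1 is the saturated ring carbon next to nitrogen, and it is the one stereocentre in the drawing. C8 is a methylene carbon with two hydrogens, and it stands between C1 and C9. C9 is joined to N7 by the one double bond of the ring and carries the phenyl group as its third neighbour. N7 bears no hydrogen and no substituent; its two neighbours are C9 and C1.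

One bond breaks in this step: C8-C1, the ring bond between the methylene carbon and the carbon that bears the chlorine. The ring is lost with it. C9-N7 drops to a single bond, while C8-C9 and N7-C1 each rise to a double bond. No new bond joins two atoms that were unbonded in the ring, and no hydrogen changes place.

The product, `[CH2:8]=[C:9](/[N:7]=[CH:1]/Cl)c1ccccc1`, is an open chain. C1 now bears its chlorine and hydrogen on a carbon-nitrogen double bond, drawn with the chlorine and C9 on opposite sides of it. C9 bears the phenyl group on a carbon-carbon double bond that ends in a methylene group, C8.

Gas phase, electronic energies, barriers from the reactant at its lowest located minimum; the geometries come from B3LYP-D3(BJ)/def2-SVP.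

At B3LYP/def2-SVP this step's barrier is 30.0 kcal/mol, at B3LYP-D3(BJ)/def2-SVP 29.7 kcal/mol: a move by -0.3 kcal/mol.

For that change the class's median is -0.3 kcal/mol over 328 steps computed alike; eight of ten lie between -1.3 kcal/mol and +0.3 kcal/mol; this step lies inside that span.

A small median move, -0.3 kcal/mol: on a next step of this class computed alike allow for 1.0 kcal/mol around the barrier at B3LYP/def2-SVP with the median added: so near the sum came to the barrier at B3LYP-D3(BJ)/def2-SVP in eight of ten or more of these steps.

For this step too the sum came within the allowance: 29.7 kcal/mol, 0.0 kcal/mol from its barrier at B3LYP-D3(BJ)/def2-SVP.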